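The bonds to be made and broken between the labelled atoms are read from the reaction as drawn: `c1ccc([C:8]#[N+:4][N-:7][C:1](C2CC2)=[CH2:3])cc1>>c1ccc([C:8]2=[N:4][N:7]=[C:1](C3CC3)[CH2:3]2)cc1`. The step drawn here, read from left to right, is a 1,5-electrocyclisation of an N-vinyl nitrile imine. On the left stands `[CH2:3]=[C:1]([N-:7][N+:4]#[C:8]c1ccccc1)C1CC1`, a molecule whose reacting atoms form an open chain running C8, N4, N7, C1, C3, with C8 and C3 as its ends. In this chain C8 is triple-bonded to N4, which carries a formal positive charge, and N7 carries a formal negative charge and is singly bonded to C1, while C1 is doubly bonded to C3. On the right stands `c1ccc([C:8]2=[N:4][N:7]=[C:1](C3CC3)[CH2:3]2)cc1`, a molecule with a five-membered ring of three carbon atoms and two adjacent nitrogen atoms, and with no formal charges. The one bond that is new on the product side is C8-C3, which closes the ring. No pair of bonded atoms on the left side is parted on the right side. C8-N4, a triple bond on the left, is a double bond on the right. C1-C3 drops to a single bond. N7-C1 rises to a double bond. Of the groups at the reacting atoms, the phenyl group sits on C8 and the cyclopropyl group on C1, and C3 is a methylene end with two hydrogens. Both reaction energies are taken between the reactant and the product, each at its lowest located minimum, the reactant side's energy being taken off the product side's; the class is one in which one molecule becomes another; the level is B3LYP-D3(BJ)/def2-SVP in the gas phase, for geometries and harmonic frequencies too; free energies are for ideal gases at 298.15 K, each species at 1 atm. A correction of +3.2 kcal/mol leads from this step's reaction energy of -40.4 kcal/mol in electronic energy to -37.2 kcal/mol in free energy. Zero-point energy and thermal enthalpy give +0.7 kcal/mol of the correction, the entropy term +2.5 kcal/mol. Leaving the class aside and counting all 14,077 computed steps in which one molecule becomes another, none larger than 26 non-hydrogen atoms, the median of the corrections is 0.0 kcal/mol and four in five fall between -1.7 kcal/mol and +2.8 kcal/mol; where no class is known, nothing is added to the electronic reaction energy; keep a margin of 2.8 kcal/mol. Counting this class alone, 133 steps give a median correction of +3.5 kcal/mol, four in five between +2.4 kcal/mol and +4.0 kcal/mol; this step lies inside that range. To estimate the reaction energy in free energy of a further step of this class, add 3.5 kcal/mol to its electronic reaction energy and allow 1.1 kcal/mol, that range's farthest reach from its median; both margins are on the correction between the two kinds of energy, neither on the level's own error. Worked on this step, the rule by the count of molecules keeps -40.4 kcal/mol; computed: -37.2 kcal/mol; 3.2 kcal/mol apart, outside the count's margin of 2.8 kcal/mol. With the class known, -40.4 kcal/mol plus 3.5 kcal/mol comes to -36.9 kcal/mol, which leaves 0.3 kcal/mol to the computed -37.2 kcal/mol, inside the class's margin of 1.1 kcal/mol; here the class's rule comes nearer. This step's electronic reaction energy is better taken from ωB97M-V/def2-TZVP, which on the same geometries gives -51.6 kcal/mol.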